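Both sides of this step carry the same pyrrole ring fused to a pyrimidine ring, with its ethyl group, methoxy group and pyridine ring linked through sulfur, and manganese keeps every ligand apart from the hydride. Here is the step: `CCc1[nH]c2nc(Sc3cccnc3)nc(OC)c2c1[CH:5]=[O:8].[MnH:6]<-1<-2(<-[C-]#[O+])(<-[P:1](C(C)C)(C(C)C)CC[NH:4]2CC[P:7]1(C(C)C)C(C)C)<-[C-]#[O+]>>CCc1[nH]c2nc(Sc3cccnc3)nc(OC)c2c1[CH2:5][O-:8].[Mn+:6]<-1<-2(<-[NH:4](CC[P:1]2(C(C)C)C(C)C)CC[P:7]1(C(C)C)C(C)C)(<-[C-]#[O+])<-[C-]#[O+]`.

As drawn, the step is a hydride transfer from manganese to a carbonyl carbon, which gives an ion pair. As the drawing has it, C5-H6 forms, and Mn6-H6 breaks. In the starting complex Mn6 holds two carbon monoxide ligands and an amine pincer with two diisopropylphosphino arms. OrbMol v2 (a neural network potential) produced the coordinates and energies. At the start the two molecules form one complex.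

The forecaster was given the structures, the type of step, the method and a remark on the start, and no number. The forecaster judged the hydride on manganese quite hydridic, reasoning that the phosphino arms and the amine donated strongly to an electron-rich metal, whatever density the carbon monoxide ligands withdrew. It expected H4 to hydrogen-bond to O8 as negative charge built there, and it pictured a concerted-looking, outer-sphere delivery. It rated the acceptor a poor one: the ring nitrogen pushed density into C5, almost as in a vinylogous amide, hydride addition cost that conjugation, and the methoxy group added donation, offset only in part by the electron-poor pyrimidine portion and the pyridine ring. It reasoned that charge separation was costly in the gas phase, but it judged that contact between the partners, a strong hydrogen bond from H4 and the pull of the metal cation's open site on the alkoxide kept the step moderately uphill rather than severe. Given an endothermic step and a deactivated carbonyl, it expected a fairly late saddle point, with H6 still some way from a bonded distance to C5. It placed the barrier moderately above the product, reasoning that the electrostatic attraction and the hydrogen bond developed only late.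

Now the calculation. The complex was computed as a singlet throughout. How far has H6 travelled at the transition state? C5-H6 comes to 1.63 Å at the saddle; the guess for C5-H6 at the saddle, 1.58 Å, was 0.05 Å too short. At the transition state Mn6-H6 measures 1.71 Å; the forecast of 1.74 Å for Mn6-H6 at the transition state proved 0.03 Å too long. On the amine side, O8···H4 is 1.83 Å at the saddle point, and N4-H4 measures 1.03 Å in the transition structure. O8-C5 comes to 1.25 Å at the saddle point, and Mn6-N4 is 2.13 Å in the transition state. Mn6-P7 reads 2.28 Å at the transition state, and at the transition state Mn6-P1 stands at 2.30 Å. No bond lengths are given for the start and the end, as too few were checked. At the end H4 is still on N4 and holds O8, and the two ions lie together as a pair. The drawing leaves it out, but at the end H6 is still held by Mn6 as well.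

Energies next. OrbMol v2 approximates ωB97M-V/def2-TZVPD, and a small network trained at that level on similar steps corrected its electronic energies. The electronic energies hold no zero-point energy, and a hydrogen moves in this step. The measure is gas-phase electronic energy, from the starting form. The path passes through a saddle point 6.3 kcal/mol above the start. The barrier counts from a single conformer and arrangement of the partners, and a lower one may exist. For the barrier the guess stood at 14.0 kcal/mol, 7.7 kcal/mol too high. The step ends 2.7 kcal/mol above its start; the guess for the end minus the start, 7.0 kcal/mol, lay 4.3 kcal/mol too high. That leaves an activation barrier of 3.6 kcal/mol for the way back.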